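Student: When a paper quotes a barrier for a hydroxyl shift like this one, how does that figure differ from one level of theory to another?

Tutor: Let us start with the molecule itself, `C=[C:6]([OH:5])/[C:9](N)=[C:4](/C)O`. C6 carries the hydroxyl group whose oxygen is O5, and it also holds a terminal methylene group by a double bond. C9, the next carbon along, bears the amino group. C4 is joined to C9 by a double bond and carries a methyl group and a hydroxyl group of its own. The chain C6, C9, C4 is therefore the backbone across which O5 has to travel.

Now look at the product, `C=[C:6]=[C:9](N)[C:4](C)(O)[OH:5]`. The hydroxyl group has left C6 and sits on C4, which now holds two hydroxyl groups and the methyl group. In terms of bonds, C4-O5 forms and C6-O5 breaks. C9-C4 drops to a single bond, and C9-C6 rises to a double bond, so C6 ends up with a double bond on each side. At the saddle point the reacting atoms O5, C6, C9 and C4 form a ring of four atoms.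

The saddle point and the minima on both sides of it were optimised at B3LYP-D3(BJ)/def2-SVP, and every other level is a single point on those structures. Before any energy, the convention: barriers are counted from the minimum at the reactant end of the path; unless something else is named they are given in electronic energy, in the gas phase, at B3LYP-D3(BJ)/def2-SVP.

What is open, then? What does the dispersion term do to the barrier? What does going to each of the two other levels with the other basis set do to it? And how high is the barrier at each level?

Take the dispersion term to begin with: at B3LYP-D3(BJ)/def2-SVP, in electronic energy, the D3(BJ) dispersion term moves the barrier, counted from the minimum at the reactant end of the path, by 0.3 kcal/mol, which counts as about the same.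

Next comes a change of level: going from B3LYP-D3(BJ)/def2-SVP to M06-2X/def2-TZVP//B3LYP-D3(BJ)/def2-SVP, in electronic energy in the gas phase, moves the barrier, counted from the minimum at the reactant end of the path, by 0.6 kcal/mol, which counts as about the same.

For the remaining level, going from B3LYP-D3(BJ)/def2-SVP to ωB97M-V/def2-TZVP//B3LYP-D3(BJ)/def2-SVP, in electronic energy in the gas phase, lowers the barrier, counted from the minimum at the reactant end of the path, by 4.2 kcal/mol.

With the shifts told, the barriers themselves can stand side by side, and they belong to this one saddle point alone: keeping the structures of the saddle point and of the minima on both sides as B3LYP-D3(BJ)/def2-SVP gave them, the barrier in electronic energy above the minimum at the reactant end of the path in the gas phase is 75.6 kcal/mol at B3LYP-D3(BJ)/def2-SVP, 75.3 kcal/mol at B3LYP/def2-SVP, 75.1 kcal/mol at M06-2X/def2-TZVP and 71.5 kcal/mol at ωB97M-V/def2-TZVP.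

The reaction energies deserve a paragraph of their own, taken in the same order of levels. At the geometry's own level the calculation finds a 19.3 kcal/mol reaction energy in electronic energy between the minima at the two ends of the path at B3LYP-D3(BJ)/def2-SVP in the gas phase. Leaving the dispersion term out, the step has an 18.9 kcal/mol reaction energy in electronic energy between the minima at the two ends of the path at B3LYP/def2-SVP//B3LYP-D3(BJ)/def2-SVP in the gas phase. The third level assigns it a 15.0 kcal/mol reaction energy in electronic energy between the minima at the two ends of the path at M06-2X/def2-TZVP//B3LYP-D3(BJ)/def2-SVP in the gas phase. The fourth level yields a 14.8 kcal/mol reaction energy in electronic energy between the minima at the two ends of the path at ωB97M-V/def2-TZVP//B3LYP-D3(BJ)/def2-SVP in the gas phase.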